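`C[C:5](=[O:9])[N:6](c1ccc(C#N)cc1)[SiH3:2]`

The question: which bonds change in the step below, what is each of its two molecules, and what margin belongs to a further step of its class?

Three groups sit on N6 in `C[C:5](=[O:9])[N:6](c1ccc(C#N)cc1)[SiH3:2]`: a silyl group whose silicon, Si2, carries three hydrogens, a benzene ring with a cyano group para to N6, and an acetyl group bound through its carbonyl carbon C5, which also bears a methyl group and a double bond to O9. In `C/[C:5]([O:9][SiH3:2])=[N:6]\c1ccc(C#N)cc1`, Si2 sits on O9, and N6 has the ring and C5 as its two neighbours. The step drawn here, read from left to right, is a 1,3-shift of a silyl group from nitrogen to oxygen.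

The left-hand molecule is an amide whose nitrogen bears a silyl group in place of hydrogen. The right-hand molecule is a silyl imidate, an isomer of it. Si2-O9 is the new bond on the product side, and Si2-N6 is gone. C5-O9 drops to a single bond, and N6-C5 rises to a double bond. O9, bound to C5 alone on the left, has C5 and Si2 as neighbours on the right.

Each reaction energy is taken between the reactant and the product, each at its lowest located minimum; one set of geometries, optimised at B3LYP-D3(BJ)/def2-SVP, serves both levels; the comparison is of electronic energies in the gas phase. This step's reaction energy is 1.1 kcal/mol at B3LYP-D3(BJ)/def2-SVP and -0.2 kcal/mol at ωB97M-V/def2-TZVP, a shift of -1.3 kcal/mol; the two levels give the reaction energy opposite signs. For this class (198 counted steps), the median shift is -1.7 kcal/mol, with eight of ten between -2.9 kcal/mol and -1.3 kcal/mol; among those counted, this step lies at the upper end of that span. Given a further step of the class, take 1.7 kcal/mol off its reaction energy at B3LYP-D3(BJ)/def2-SVP to estimate the one at ωB97M-V/def2-TZVP, give or take 1.2 kcal/mol, that span's farthest reach from its median; the margin tells how well the one level can stand in for the other in this class, not how accurate either is. Applied to this step, the rule turns 1.1 kcal/mol into -0.6 kcal/mol (less 1.7 kcal/mol), where ωB97M-V/def2-TZVP gives -0.2 kcal/mol; the difference, 0.4 kcal/mol, is inside the margin.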